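The forecaster could see the structures of the reaction and the bonds that change; it could see no number of the calculation. The reaction as drawn is `O([C@H](C)C(OC)=O)c1ccc(cc1)Oc1n[n:3]c2cc(Cl)ccc2n1.O=C([CH2:5][Cl:6])NC>>O(c1n[n+:3](c2cc(ccc2n1)Cl)[CH2:5]C(=O)NC)c1ccc(cc1)O[C@@H](C(=O)OC)C.[Cl-:6]`.

What happens here is a substitution of halide by a pyridine-type nitrogen.

In the drawing, N3 is a ring nitrogen of the substrate and C5 is the methylene carbon of the chloroacetamide. N3-C5 forms, C5-Cl6 breaks, and the two neutral reactants become a cation and chloride.

What could the structures alone say about the barrier? The forecaster reasoned that separating the new charges would be costly. It thought N3 a weak nucleophile on an electron-poor ring. That should raise the barrier. The forecaster argued that the amide carbonyl next to C5 would work the other way and make C5 the better electrophile. The forecaster assumed that some binding between the partners would have to be given up at the saddle point.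

And the two bonds at the saddle point? The forecaster reasoned that the charges would have to be well separated before the energy turned over. It expected chloride to have left to a large degree, with C5-Cl6 strongly stretched from its length in the reactant. N3-C5 should be fairly short and should stand clearly longer than in the product.

Now the height of the barrier. Both geometries and energies rest on the neural network potential OrbMol v2. Gas-phase electronic energy is meant, counted from the complex of the two partners, unless noted. For this step the calculation finds a barrier of 40.2 kcal/mol. The blind guess of 30.0 kcal/mol for the barrier turned out 10.2 kcal/mol too low. The barrier comes from a single starting conformer.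

What does the saddle point look like? For the three reacting atoms, the computed structure shows N3-C5-Cl6 at 168° at the transition state. Bond orders (Wiberg) and charges come from GFN2-xTB. The two changing bonds carry a bond order of 0.43 for N3-C5 in the transition structure and a bond order of 0.42 for C5-Cl6.

How long is the bond that breaks? The computed structures have a C5-Cl6 distance of 1.79 Å at the path's reactant end and C5-Cl6 measuring 2.38 Å at the transition state. The guess of 2.40 Å for C5-Cl6 turned out 0.02 Å too long.

And the bond that forms? Here the calculation gives N3-C5 of length 1.46 Å at the path's product end and N3-C5 measuring 1.92 Å at the transition state. The guess of 1.95 Å for N3-C5 proved 0.03 Å too long. The potential aims to copy ωB97M-V/def2-TZVPD.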